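A: Start with what sits on the reacting atoms in `COc1ccccc1[C:1]([CH2:8][CH2:4][CH:3]=[CH2:5])=[CH2:7]>>COc1ccccc1[C:1](=[CH2:8])[CH2:7][CH2:5][CH:3]=[CH2:4]`. C1 carries an ortho-methoxyphenyl group, C7, C8, C4 and C5 are unsubstituted methylene carbons, and C3 carries one hydrogen.

B: Which bonds change?

A: C5-C7 forms and C4-C8 breaks. C3-C4 rises to a double bond and C8-C1 rises to a double bond, while C5-C3 drops to a single bond and C1-C7 drops to a single bond. The reacting atoms form a ring of six atoms, in a boat.

B: What class of step is that?

A: As drawn, from left to right, this step is a Cope rearrangement. The molecules on the two sides of this step are the same, though atoms have changed places: the step is degenerate.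

B: Before any numbers, what should the structures give?

A: The forecaster reasoned that reactant and product were one compound of one conformational family. It concluded that the two sides should lie level in energy. The forecaster argued that an aryl ring conjugated at C1 would lower the barrier of an unsubstituted chain. It thought the methoxy group would add little to that. The forecaster reasoned that the eclipsed allyl halves of a boat would lose overlap, so the boat should carry a penalty. It judged that penalty to outweigh the aryl gain.

B: How high is the saddle point, then?

A: Let us fix terms: unless something else is named, an energy here is an electronic energy at ωB97M-V/def2-TZVP on geometries from B3LYP-D3(BJ)/def2-SVP in the gas phase and a barrier is counted from the reactant at its lowest located minimum. The calculation places the saddle point at a 46.0 kcal/mol barrier above the reactant at its lowest located minimum, in electronic energy at ωB97M-V/def2-TZVP//B3LYP-D3(BJ)/def2-SVP in the gas phase. As for its height, the blind forecast of 40.0 kcal/mol for the barrier in electronic energy above the reactant at its lowest located minimum at ωB97M-V/def2-TZVP//B3LYP-D3(BJ)/def2-SVP in the gas phase came out 6.0 kcal/mol too low.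

B: What does zero-point energy do to that?

A: Zero-point energy gives a 45.0 kcal/mol barrier above the reactant at its lowest located minimum, in electronic energy with zero-point energy at ωB97M-V/def2-TZVP//B3LYP-D3(BJ)/def2-SVP in the gas phase.

B: And enthalpy?

A: Enthalpy brings a 44.4 kcal/mol barrier above the reactant at its lowest located minimum, in enthalpy at ωB97M-V/def2-TZVP//B3LYP-D3(BJ)/def2-SVP in the gas phase.

B: Free energy?

A: The harmonic treatment yields a 46.5 kcal/mol barrier above the reactant at its lowest located minimum, in free energy (harmonic, 1 atm) at ωB97M-V/def2-TZVP//B3LYP-D3(BJ)/def2-SVP in the gas phase.

B: What does the treatment of low modes after Grimme do differently?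

A: It gives each vibration an entropy between that of a harmonic oscillator and that of a free rotor, closer to the rotor the softer the vibration, while zero-point energy and enthalpy stay harmonic. That treatment yields a 45.9 kcal/mol barrier above the reactant at its lowest located minimum, in free energy (low modes after Grimme, 1 atm) at ωB97M-V/def2-TZVP//B3LYP-D3(BJ)/def2-SVP in the gas phase.

B: And the standard state?

A: With the molar standard state, the same treatment has a 45.9 kcal/mol barrier above the reactant at its lowest located minimum, in free energy (low modes after Grimme, 1 M) at ωB97M-V/def2-TZVP//B3LYP-D3(BJ)/def2-SVP in the gas phase. Its harmonic counterpart is a 46.5 kcal/mol barrier above the reactant at its lowest located minimum, in free energy (harmonic, 1 M) at ωB97M-V/def2-TZVP//B3LYP-D3(BJ)/def2-SVP in the gas phase.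

B: Where does the step lead?

A: The step has a 0.0 kcal/mol reaction energy between the reactant and the product, each at its lowest located minimum, in electronic energy at ωB97M-V/def2-TZVP//B3LYP-D3(BJ)/def2-SVP in the gas phase. The blind forecast of 0.0 kcal/mol for the reaction energy in electronic energy between the reactant and the product, each at its lowest located minimum at ωB97M-V/def2-TZVP//B3LYP-D3(BJ)/def2-SVP in the gas phase came out exactly right, which counts as a hit.

B: And the minima at the ends of this path?

A: They show a 4.3 kcal/mol reaction energy between the minima at the two ends of the path, in electronic energy at ωB97M-V/def2-TZVP//B3LYP-D3(BJ)/def2-SVP in the gas phase. The geometry method has a 3.9 kcal/mol reaction energy between the minima at the two ends of the path, in electronic energy at B3LYP-D3(BJ)/def2-SVP in the gas phase.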